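Notes to self on adding dihydrogen to an acid carbonyl, `C=C(NC)[C:6](O)=[O:2].[H][H]>>C=C(NC)[CH:6](O)[OH:2]`.

What sits where, as drawn in `C=C(NC)[C:6](O)=[O:2]`: C6 is the carboxyl carbon. It carries a double bond to O2, a hydroxyl group, and a vinyl carbon that itself bears a methylamino group and a terminal methylene. The other reactant is plain dihydrogen, `[H][H]`. The product `C=C(NC)[CH:6](O)[OH:2]` is one molecule, and in it C6 has four single bonds and two hydroxyl groups.

Bookkeeping of bonds, read from the two drawings. C6-Ha forms. O2-Hb forms. Hb-Ha breaks. C6-O2 drops to a single bond. The four reacting atoms C6, O2, Hb and Ha make a ring of four atoms at the saddle point.

What would one expect before seeing any number? The forecaster reasoned that a closed-shell dihydrogen bond would have to polarise strongly before one end could go to carbon as a hydride-like atom and the other end to oxygen as a proton-like atom. It reasoned that nothing around the molecule would help with that, so the barrier should be very high. The forecaster argued that the hydroxyl lone pair and the amino-substituted vinyl group would both push electron density toward C6, so the carbon should take up Ha reluctantly. It thought that losing conjugation at a tetrahedral C6 would cost extra energy, and it thought that added basicity at O2 would give back only a small amount. For the geometry, the forecaster pictured a dihydrogen bond stretched but not severed, and it expected the new bond from C6 to Ha to be long. Counted by change in bond order, the forecaster expected the breaking bond to have come further than the forming bond to carbon.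

Now the saddle point itself. The calculation gives lengths of 1.54 Å for C6-Ha and 1.30 Å for O2-Hb and 1.04 Å for Hb-Ha at the transition state. On the carbon-hydrogen distance: the forecast of 1.48 Å for C6-Ha came out 0.06 Å too short, which counts as a hit. On the dihydrogen distance: the forecast of 0.98 Å for Hb-Ha came out 0.06 Å too short, which counts as a hit.

How far has each bond come? A note on definitions: bond orders are Wiberg bond orders in the IAO basis and charges are IAO charges, at B3LYP-D3(BJ)/def2-SVP on the data set's geometries. On the bond that breaks, the calculation says that Hb-Ha has made 70% of its change in bond order at the transition state. On the two that form: C6-Ha has made 38% of its change in bond order, and O2-Hb has made 34% of its change in bond order. On the breaking bond set against the forming bond to carbon: the blind forecast that Hb-Ha would be further along than C6-Ha at the transition state holds: at the transition state, Hb-Ha is further along than C6-Ha. For the two new bonds set side by side, at the transition state, C6-Ha and O2-Hb are about equally far along. Averaged over the square, the three forming and breaking bonds have made 47% of their change in bond order on average at the transition state, and this is a central transition state. The carbonyl bond shows a C6-O2 bond order of 1.13 at the transition state.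

Is dihydrogen polarised at the saddle point? The calculation puts -0.14 e on Ha and 0.30 e on Hb. The atoms that receive them carry 0.49 e on C6 and -0.65 e on O2.

Only now the energies. The convention for them: barriers are counted from the separate reactants, each as the data set optimised it on its own; unless something else is named they are given in electronic energy, in the gas phase, at B3LYP-D3/TZVP. The saddle point and the energies, at B3LYP-D3/TZVP, come from the RGD1 data set, which assigned the saddle point to this reaction with a trained classifier and reports no path followed from it at a DFT level; ours, on the data set's geometries, are the bond orders and charges, at B3LYP-D3(BJ)/def2-SVP. The calculation gives a 72.6 kcal/mol barrier in electronic energy at B3LYP-D3/TZVP in the gas phase (above the separate reactants, each as the data set optimised it on its own). On the height of the barrier: the blind forecast of 78.0 kcal/mol for the barrier in electronic energy at B3LYP-D3/TZVP in the gas phase (above the separate reactants, each as the data set optimised it on its own) came out 5.4 kcal/mol too high. Comparing the two sides, the calculation gives a reaction energy of -3.3 kcal/mol in electronic energy at B3LYP-D3/TZVP in the gas phase (between the molecules of the two sides, each as the data set optimised it on its own). For the back reaction, splitting dihydrogen out of the diol, it gives a 76.0 kcal/mol reverse barrier in electronic energy at B3LYP-D3/TZVP in the gas phase (above the product as the data set optimised it on its own).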